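Question: in `C1CC[CH:8]=[C:4]([CH:6]=[CH2:7])C1.c1ccc([CH:2]=[S:5])cc1>>c1ccc([C@@H:2]2[CH2:7][CH:6]=[C:4]3CCCC[C@@H:8]3[S:5]2)cc1`, which bonds change between which labelled atoms, what stands at the reacting atoms, and what barrier does the calculation give for this step?

C7-C2 forms and C8-S5 forms, and nothing is broken outright: C2-S5 drops to a single bond, C7-C6 drops to a single bond, C4-C8 drops to a single bond, and C6-C4 rises to a double bond. As drawn, from left to right, this step is a hetero-Diels-Alder reaction of a diene with a thiocarbonyl compound.

The diene is `[CH2:7]=[CH:6][C:4]1=[CH:8]CCCC1`, a cyclohexene ring with a vinyl group on C4. C4 is a ring carbon with no hydrogen, joined to both C8 and C6. C8, the other carbon of the ring double bond, bears one hydrogen, and C7, at the end of the vinyl group, is a methylene end with two hydrogens. The partner is `[S:5]=[CH:2]c1ccccc1`, thiobenzaldehyde, whose C2 bears one hydrogen and a phenyl group and whose S5 has no other substituent. The product `[CH:6]1=[C:4]2CCCC[C@@H:8]2[S:5][C@H:2](c2ccccc2)[CH2:7]1` has a new six-membered ring of S5, C2, C7, C6, C4 and C8, fused to the old carbocycle at C4 and C8. C2 is now a stereocentre bearing phenyl and hydrogen, and C8 is a stereocentre bearing hydrogen and sulfur.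

Geometries from B3LYP-D3(BJ)/def2-SVP; on them electronic energies in the gas phase, barriers from the separated molecules. At B3LYP/def2-SVP this step's barrier is 14.6 kcal/mol, at B3LYP-D3(BJ)/def2-SVP 2.1 kcal/mol: a move by -12.5 kcal/mol. Computed alike, 148 steps of its class show a median move of -12.4 kcal/mol; the middle eight tenths reach from -14.7 kcal/mol to -9.6 kcal/mol: this step lies inside that span. For a next step of this class computed alike, add the class's median to its barrier at B3LYP/def2-SVP and allow 2.8 kcal/mol either way for the barrier at B3LYP-D3(BJ)/def2-SVP: among the steps counted the allowance covered eight of ten or more. By themselves this step's two barriers differ by 12.5 kcal/mol; the sum with the median is 2.2 kcal/mol, 0.1 kcal/mol the distance left: within the allowance. This step is one of the 148 steps counted.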